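Which bonds change in the step `C[C:6]([CH3:3])=[C:5](C1CC1)[CH:2]=[O:4]>>C[C:6](=[CH2:3])/[C:5](C1CC1)=[CH:2]\[OH:4]`, and what barrier does the calculation give it?

H3-O4 must form and H3-C3 must break. As drawn, from left to right, this step is a [1,5] sigmatropic shift of hydrogen from a methyl group, cis to the carbonyl group, to the oxygen of an enone or enal, giving a dienol. The reactant is an enal: C2 is the aldehyde carbon, double-bonded to O4, bearing one hydrogen and joined to C5. C5 carries a cyclopropyl ring and is double-bonded to C6. C6 bears an unlabelled methyl group and the methyl carbon C3, and H3 is one of the three hydrogens on C3. The product is a dienol: C3-C6 rises to a double bond, C5-C2 rises to a double bond, C6-C5 drops to a single bond and C2-O4 drops to a single bond. C3 is now a methylene end, and O4 bears the former H3 as a hydroxyl group.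

The two barriers told here count from the reactant at its lowest located minimum; in this class one molecule passes through the saddle point; all at B3LYP-D3(BJ)/def2-SVP in the gas phase, the geometries and harmonic frequencies too. A barrier with zero-point energy is the electronic barrier plus the change in the energy that vibrations retain at absolute zero. A barrier of 24.5 kcal/mol with zero-point energy stands beside this step's electronic barrier of 27.0 kcal/mol: the correction is -2.5 kcal/mol. Counted over 225 of the class's steps, the correction has a median of -2.6 kcal/mol; the middle four fifths reach from -2.8 kcal/mol to -2.5 kcal/mol; the step told here lies at the upper end of that range. With only the electronic barrier of a further step in hand: take off 2.6 kcal/mol, keep 0.2 kcal/mol as margin; at least four of five counted steps lay inside. Tried on this step: 27.0 kcal/mol with 2.6 kcal/mol taken off comes to 24.4 kcal/mol; the calculation gives 24.5 kcal/mol: 0.1 kcal/mol off, inside the margin.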